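What could the forecaster see? I list it for myself. It saw the two reactants, `N[N:3](N)[CH3:2]` and `N[C:7]#[N:1]`, and the single product, `N/[C:7](=[N:1]/[CH3:2])[N:3](N)N`. It saw which bonds change. It saw no length, no energy and no bond order from any calculation.

I read the drawings myself. In the reactants C2 is a methyl carbon bonded to N3. N3 also carries two amino groups. In the other reactant C7 is triply bonded to N1 and bears one amino group. In the product C7 is bonded to N3, and the methyl carbon C2 sits on N1. That gives me the list. N3-C7 forms. C2-N1 forms. C2-N3 breaks. The reacting atoms N3, C7, N1 and C2 make a ring of four atoms at the transition state.

Now the forecast. The forecaster reasoned that N3 attacks C7 as a nucleophile while the methyl group is handed from N3 to N1. It pictured the methyl carbon caught between two nitrogens, partly bonded to both. The forecaster thought that this alignment would be poor in a ring of four and that the barrier should suffer for it. It reasoned that N1 would be a weak nucleophile toward carbon and would have to bend in to reach C2. The forecaster argued that the amino group on C7 would make that carbon less open to attack. The forecaster concluded that the barrier should lie in the range it thought typical of concerted group transfers of this kind. On the geometry, the forecaster expected both forming bonds to be roughly in the middle of their change. It expected C2-N1 to be the longer of the two, since it judged the methyl transfer to be the harder part. It expected N3-C7 to be a little shorter, since it thought the attack on C7 would be the more advanced event. Overall it expected a transition state in the middle between the two sides.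

Now the calculation. Geometry comes before energy. The saddle point shows lengths of 1.53 Å for N3-C7 and 2.31 Å for C2-N1 and 2.09 Å for C2-N3 at the transition state. I set the two forming bonds side by side: N3-C7 at the transition state, 1.53 Å, is shorter than C2-N1, 2.31 Å. Next I need a measure of bonding, and I fix its meaning: by bond order is meant the Wiberg bond order in the IAO basis, by charge the IAO charge, at B3LYP-D3(BJ)/def2-SVP on the data set's geometries. With that fixed, the bond order of C2-N1 at the transition state, 0.41, is smaller than that of N3-C7, 0.80. The breaking bond appears as C2-N3 with a bond order of 0.43 at the transition state, and the former triple bond as C7-N1 with a bond order of 2.05. On how much of its change each forming bond has made: N3-C7 stands at 76% of its change in bond order, and C2-N1 stands at 40% of its change in bond order. For the bond to the methyl group that breaks, C2-N3 stands at 57% of its change in bond order. Over the set, the three forming and breaking bonds have made 58% of their change in bond order on average.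

Then the energies. I state the convention once: unless something else is named, an energy here is an electronic energy at B3LYP-D3/TZVP in the gas phase, and a barrier is counted from the separate reactants, each as the data set optimised it on its own. The saddle point and the energies, at B3LYP-D3/TZVP, come from the RGD1 data set, which assigned the saddle point to this reaction with a trained classifier and reports no path followed from it at a DFT level; ours, on the data set's geometries, are the bond orders and charges, at B3LYP-D3(BJ)/def2-SVP. The calculation gives a barrier of 66.4 kcal/mol in electronic energy at B3LYP-D3/TZVP in the gas phase (above the separate reactants, each as the data set optimised it on its own). For the two sides it gives a -10.5 kcal/mol reaction energy in electronic energy at B3LYP-D3/TZVP in the gas phase (between the molecules of the two sides, each as the data set optimised it on its own). For the way back it gives a reverse barrier in electronic energy at B3LYP-D3/TZVP in the gas phase (above the product as the data set optimised it on its own) that comes to 76.9 kcal/mol.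

Now I go item by item. On the bond from N3 to the nitrile carbon: the blind forecast of 1.95 Å for N3-C7 at the transition state is 0.42 Å longer than the calculated value. On the bond that takes up the methyl group: the forecast of 2.05 Å for C2-N1 is 0.26 Å shorter than the calculated value. On the position of the saddle point: the blind forecast that the transition state would be central holds: the saddle point is central. On the barrier: the blind forecast of 45.0 kcal/mol for the barrier in electronic energy at B3LYP-D3/TZVP in the gas phase (above the separate reactants, each as the data set optimised it on its own) lies 21.4 kcal/mol under the calculated value.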